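`CC[B:4](CC)[CH2:3][C:2](c1ccncc1)=[O:7]`

Each of the four ketones discussed here carries one reacting unit. A boron atom, B4, bears two ethyl groups and is bonded to the methylene carbon C3. C3 is bonded to the carbonyl carbon C2, and C2 is double-bonded to O7. The 4-pyridyl member shows the change as drawn: `CC[B:4](CC)[CH2:3][C:2](c1ccncc1)=[O:7]>>CC[B:4](CC)[O:7][C:2](c1ccncc1)=[CH2:3]`. B4-O7 forms and B4-C3 breaks, while C3-C2 rises to a double bond and C2-O7 drops to a single bond. The boron atom moves from carbon to oxygen within one molecule, and the product ends in a methylene group on the new double bond.

The one position that varies is the group on C2. In `CC[B:4](CC)[CH2:3][C:2](=[O:7])c1ccncc1` and `CC[B:4](CC)[CH2:3][C:2](=[O:7])c1cccnc1`, C2 bears a pyridyl ring through a ring carbon. The 4-pyridyl ring has its nitrogen opposite that carbon, and the 3-pyridyl ring has one ring carbon between the two. In `CC[B:4](CC)[CH2:3][C:2](=[O:7])C1OCCO1`, C2 bears the carbon of a five-membered ring, and that carbon is bonded to both ring oxygen atoms. In `CC[B:4](CC)[CH2:3][C:2](=[O:7])COC(C)=O`, C2 bears a methylene carbon bonded to the oxygen of an ester. As drawn, the members form two pairs: a pyridyl ring on C2, or a saturated carbon that carries oxygen.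

The forecaster reasoned that the barrier would depend on how readily O7 could donate to boron and on how well the group on C2 would support the growing double bond. It reasoned that a pyridyl ring would conjugate with that bond and would leave O7 a reasonable donor. The forecaster expected the 3-pyridyl ring to withdraw only inductively, while the 4-pyridyl ring would drain O7 by conjugation and should have the taller barrier of the pair. The forecaster argued that oxygen on the carbon next to C2 would draw density from O7 and could chelate boron in the reactant. It expected the two acetal oxygens to withdraw more strongly than the one ether-type oxygen of the acetoxymethyl group and to offer two chances to chelate. The forecaster expected the acetoxymethyl barrier to lie above both pyridyl barriers and the 1,3-dioxolan-2-yl barrier to be the highest of the four.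

How high, then, is each climb? Energies are given in electronic energy at ωB97M-V/def2-TZVP//B3LYP-D3(BJ)/def2-SVP in the gas phase and a barrier is counted from the reactant at its lowest located minimum, unless something else is named. For the four climbs in sequence, the blind forecast that the barriers would rise in the order the 3-pyridyl member, the 4-pyridyl member, the acetoxymethyl member and the 1,3-dioxolan-2-yl member holds as far as the calculation tells them apart: in rising order of the barrier in electronic energy above the reactant at its lowest located minimum at ωB97M-V/def2-TZVP//B3LYP-D3(BJ)/def2-SVP in the gas phase: the 3-pyridyl member, 8.1 kcal/mol, and the 4-pyridyl member, 8.5 kcal/mol, about the same; the acetoxymethyl member, 11.7 kcal/mol; the 1,3-dioxolan-2-yl member, 14.2 kcal/mol. Between the members lies a range of 6.1 kcal/mol between the lowest and the highest value of the barrier in electronic energy above the reactant at its lowest located minimum at ωB97M-V/def2-TZVP//B3LYP-D3(BJ)/def2-SVP in the gas phase in the series. Beside it stands a range of 7.0 kcal/mol between the lowest and the highest value of the barrier in electronic energy above the reactant at its lowest located minimum at B3LYP-D3(BJ)/def2-SVP in the gas phase in the series.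

Now the reaction energies. The 4-pyridyl ketone comes with a reaction energy of -16.5 kcal/mol in electronic energy between the reactant and the product, each at its lowest located minimum at ωB97M-V/def2-TZVP//B3LYP-D3(BJ)/def2-SVP in the gas phase for the 4-pyridyl member. Next to it stands a reaction energy of -15.2 kcal/mol in electronic energy between the reactant and the product, each at its lowest located minimum at ωB97M-V/def2-TZVP//B3LYP-D3(BJ)/def2-SVP in the gas phase for the 3-pyridyl member. The ketone with the five-membered ring has a reaction energy of -14.9 kcal/mol in electronic energy between the reactant and the product, each at its lowest located minimum at ωB97M-V/def2-TZVP//B3LYP-D3(BJ)/def2-SVP in the gas phase for the 1,3-dioxolan-2-yl member. The ester-bearing ketone closes the set of four values with a reaction energy of -14.1 kcal/mol in electronic energy between the reactant and the product, each at its lowest located minimum at ωB97M-V/def2-TZVP//B3LYP-D3(BJ)/def2-SVP in the gas phase for the acetoxymethyl member. Does the reaction energy go along with the barrier here?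

Among the four members, in every pair that differs in both, the lower barrier in electronic energy above the reactant at its lowest located minimum at ωB97M-V/def2-TZVP//B3LYP-D3(BJ)/def2-SVP in the gas phase goes with the lower reaction energy between the reactant and the product, each at its lowest located minimum; in two further pairs the barrier differs though the reaction energy does not.

The bonds at the transition state come next. The bond orders are of Wiberg's kind, in the IAO basis and the charges are IAO charges, at B3LYP-D3(BJ)/def2-SVP. The transition state is central in all four members. Among the pyridyl members, the two forming and breaking bonds have made 51% of their change in bond order on average at the transition state of the 4-pyridyl member, and the two forming and breaking bonds have made 52% of their change in bond order on average at the transition state of the 3-pyridyl member. For the other pair, the two forming and breaking bonds have made 49% of their change in bond order on average at the transition state of the 1,3-dioxolan-2-yl member, and the two forming and breaking bonds have made 51% of their change in bond order on average at the transition state of the acetoxymethyl member.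

How evenly do the two bonds change? The calculation finds a synchronicity of 0.84 at the transition state of the 4-pyridyl member and a synchronicity of 0.85 at the transition state of the 3-pyridyl member. The remaining pair shows a synchronicity of 0.81 at the transition state of the 1,3-dioxolan-2-yl member and a synchronicity of 0.85 at the transition state of the acetoxymethyl member. Member by member, B4-O7 is further along than B4-C3 at the transition state of the 4-pyridyl member, and at the transition state of the 3-pyridyl member, B4-C3 is less advanced than B4-O7. B4-O7 is further along than B4-C3 at the transition state of the 1,3-dioxolan-2-yl member, and B4-O7 is further along than B4-C3 at the transition state of the acetoxymethyl member.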